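We begin at the far end of the drawing: `[Pd+:4](<-[P:3](C)(C)C)([c:1]1c(CO/N=C/c2c(nn(c2Oc2ccccc2OC)C)C)n(nc1CC)C)<-[OH:6][B-:2](O)([c:5]1ccc(F)cc1)O>>[Pd:4]([c:1]1c(CO/N=C/c2c(C)nn(c2Oc2ccccc2OC)C)n(C)nc1CC)(<-[OH:6][B:2](O)O)([c:5]1ccc(cc1)F)<-[P:3](C)(C)C`. A methoxy group sits on a benzene ring, and the neighbouring ring carbon carries an oxygen that leads onto a pyrazole with two methyl groups. From that pyrazole an oxime ether chain runs through a methylene group to a second pyrazole, which holds a methyl group on nitrogen, an ethyl group, and C1, the carbon bonded to Pd4. Around Pd4 we read two further neighbours, P3 and O6. P3 belongs to trimethylphosphine. O6 is a hydroxyl oxygen that also sits on B2, and B2 holds two further hydroxyl groups and a fluorophenyl ring through C5, with the fluorine para to C5. The drawing puts a positive charge on Pd4 and a negative charge on B2, and at the end of the arrow both marks are gone. The drawing shows a transmetalation from a bound boronate. We compare the two ends, and the fluorophenyl ring is the one group that changes its owner: Pd4-C5 forms and C5-B2 breaks. B2 keeps its three oxygens, O6 stays on Pd4, and the long chain passes through untouched. Both energies and geometries come from OrbMol v2 (a neural network potential).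

Where does C5 stand before anything moves? At the start C5 is bound to B2 and already reaches the fourth site on Pd4. What do the two moving bonds do? At the outset Pd4-C5 is 2.35 Å, at the top 2.17 Å, at the finish 2.05 Å. C5-B2 goes from 1.66 Å at the outset to 2.02 Å at the top. Does boron change its shape along the way? The sum of the three oxygen-boron-oxygen angles at B2 is 329° at the outset, 343° at the top and 360° at the finish. How does the wedge at the metal open? The angle C5-Pd4-O6 is 69° at the outset, 80° at the top and 90° at the finish. What happens to the other bonds around Pd4? Pd4-O6 goes from 2.13 Å at the outset to 2.16 Å at the top. Pd4-C1 stays at 1.98 Å throughout. Pd4-P3 reads 2.27 Å at the top, against 2.22 Å at the outset and 2.34 Å at the finish. And how is the metal arranged at the saddle? At the top C5 stands opposite P3, and O6 opposite C1.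

We turn to the numbers behind this picture. The potential mimics ωB97M-V/def2-TZVPD. What does it cost to reach the top? Counting starts at the starting form, with gas-phase electronic energy, unless said otherwise. We find a saddle point 12.3 kcal/mol above the start in electronic energy, and the same top gives a barrier of 11.4 kcal/mol in free energy at 298 K, low modes treated after Grimme. A single starting conformer stands behind the barrier. How do the two ends compare? The end lies at -0.2 kcal/mol in electronic energy against the start, which counts as level. In free energy at 298 K, the end minus the start is -1.2 kcal/mol. What we have here is this single step, with the fluorophenyl ring handed over to Pd4. The other steps of the cycle were left out.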